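Start with the drawn structures, and take your time over them: `COc1c(ccc(c1)/[CH:7]=[CH:1]/C(c1ccco1)=O)Oc1n(nnn1)-c1ccccc1.[cH:8]1[cH:4][cH:6][cH:5]o1>>c1coc(c1)C([C@H:1]1[C@H:5]2O[C@@H:8]([C@@H:7]1c1ccc(Oc3n(nnn3)-c3ccccc3)c(c1)OC)[CH:4]=[CH:6]2)=O`. What do you see on the left? The substrate has an alkene, C7=C1. C7 carries the aryl ring, and C1 carries a carbonyl group that bears a second furan ring. In the furan molecule, C5 and C8 flank the oxygen, and C4 and C6 lie between them. What is different on the right? C7-C8 and C1-C5 are new bonds, the oxygen bridges C5 and C8, and C4-C6 rises to a double bond. C7-C1, C8-C4 and C6-C5 each drop to a single bond. Read left to right, the step is a Diels-Alder reaction.

What can anyone say from the drawings? The forecaster had the drawings, the changing bonds, the method and what was asked, but no number. The forecaster reasoned that the furan must give up the stabilisation of its ring, and that this should raise the barrier. It reasoned that the acyl group would lower the acceptor orbital of the alkene. The forecaster thought that the electron-rich aryl group on C7 would stabilise the reactant and make C7 less electrophilic. It argued that dispersion attraction between the two molecules would offset part of the cost in the electronic energy.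

And the lengths of the forming bonds? The forecaster reasoned that charge would flow from the furan into the enone and build enolate character on the carbonyl side. It expected C7, the carbon beta to the carbonyl, to be the electrophilic site. The forecaster concluded that C7-C8 would be the shorter of the two at the transition state. It reasoned that the aryl group on C7 would moderate this gap and not reverse it. The forecaster concluded with one figure for the barrier and one length for each forming bond.

Now turn to the calculation. Geometries and energies were taken from a neural network potential named OrbMol v2. The potential was built to copy ωB97M-V with def2-TZVPD. Geometries and energies both include a correction from a small network trained on similar steps at the potential's target DFT level. The measure is gas-phase electronic energy, from the isolated molecules.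

How high is the climb? The reactants face an 18.1 kcal/mol barrier. The blind guess of 18.0 kcal/mol for the barrier proved 0.1 kcal/mol too low. And the balance of the whole step? It comes out as a -10.1 kcal/mol reaction energy between the isolated, relaxed molecules of both sides. The path was traced from a single initial conformer.

What does the transition state look like? Bond orders (Wiberg) and charges come from GFN2-xTB. On the alkene of the substrate you read a C7-C1 bond order of 1.37 in the transition structure. Around the furan ring you read a C8-C4 bond order of 1.27, a C4-C6 bond order of 1.57 and a C6-C5 bond order of 1.30.

Now the forming bonds. As a yardstick, keep in mind a C7-C8 distance of 1.57 Å at the end of the path and a C1-C5 distance of 1.57 Å at the end of the path. Take C7-C8: you read a C7-C8 bond order of 0.42 at the saddle and a C7-C8 distance of 2.02 Å in the transition state. The guess of 2.08 Å for C7-C8 lay 0.06 Å too long. And the partner bond? The computed structure has a C1-C5 bond order of 0.32 and a C1-C5 distance of 2.18 Å in the transition structure. The forecast of 2.42 Å for C1-C5 was 0.24 Å too long. The carbonyl group on the alkene lies away from the diene (exo), and the other approach is not told here.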